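Notes to self on this cycloaddition, forecast against calculation. What the forecaster had in front of it: the two drawn molecules, the product, the list of bonds that change, the level and the medium. What it did not have: any energy, any distance, any bond order from the calculation. The whole step is `COC/[CH:6]=[CH:4]/[CH:7]=[CH2:3].O=C/[CH:9]=[CH:8]/Cl>>COC[C@H:6]1[CH:4]=[CH:7][CH2:3][C@@H:9](C=O)[C@@H:8]1Cl`. To fix the names, partner A is `[CH2:3]=[CH:7]/[CH:4]=[CH:6]/COC`, which bears C3, C4, C6 and C7, and partner B is `O=C/[CH:9]=[CH:8]/Cl`, which bears C8 and C9.

Reading the drawing only. Partner A is a four-carbon chain C3, C7, C4, C6 with a methoxymethyl group on C6 and a plain methylene end at C3. Partner B has the aldehyde group on C9 and the chlorine on C8. C3-C9 forms and C6-C8 forms, so a six-membered carbon ring closes in the product `COC[C@H:6]1[CH:4]=[CH:7][CH2:3][C@@H:9](C=O)[C@@H:8]1Cl`. In the drawing C7-C4 rises to a double bond. C3-C7, C4-C6 and C9-C8 each go from double to single on paper. The reacting atoms form a ring of six atoms at the transition state, which is endo and has the aldehyde carbonyl group s-cis to the reacting C9-C8 double bond.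

Now the forecaster's reasoning, kept to what fed its guesses. The forecaster reasoned that the aldehyde group and the chlorine both pull electron density out of partner B, so that partner B should take electrons and partner A should give them. The forecaster judged C8 to be the more electron-deficient end of partner B. It expected C6-C8 to be the shorter of the two forming contacts, and it expected C3-C9 to be the longer one. The forecaster thought that both distances would still stand above product bond lengths, so that the transition state should look like the reactants. For the barrier, the forecaster argued that the activation by the aldehyde group and the chlorine would be offset in part by the joining of two substituted carbons, and it expected a middling height from that balance.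

On to the optimised saddle point, geometry before energies. It carries a single imaginary frequency of 460i cm-1, and along the path the bonds change in one stage. For the bond between the methylene end and the aldehyde-bearing carbon the calculation finds a C3-C9 distance of 2.35 Å at the transition state. On that length: the forecast of 2.35 Å for C3-C9 is exactly the calculated value and counts as a hit. The other forming bond, between the methoxymethyl-bearing carbon and the chlorine-bearing carbon, comes out with a C6-C8 distance of 2.15 Å. The forecast of 2.15 Å for C6-C8 is exactly the calculated value and counts as a hit. For reference, the finished ring has a C3-C9 distance of 1.55 Å at the product end of the path and a C6-C8 distance of 1.55 Å.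

Next question: how far has the bonding changed at that geometry? A convention to note beforehand: the bond orders are of Wiberg's kind, in the IAO basis and the charges are IAO charges, at B3LYP-D3(BJ)/def2-SVP. In these terms C3-C9 has made 29% of its change in bond order at the transition state, and C6-C8 has made 42% of its change in bond order. As a single figure, on average the two forming bonds stand at 35% of their change in bond order. The saddle point also has a synchronicity of 0.81 at the transition state. Where the transition state stands along the way: the blind forecast that the transition state would be early holds: this is an early transition state.

Orbitals of the separate partners, for my own later use: the gap from the HOMO of partner A to the LUMO of partner B at B3LYP-D3(BJ)/def2-SVP, 4.0 eV, is smaller than the gap from the HOMO of partner B to the LUMO of partner A at B3LYP-D3(BJ)/def2-SVP, 6.4 eV.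

Finally the energies. Convention for these notes: the level is ωB97M-V/def2-TZVP//B3LYP-D3(BJ)/def2-SVP in the gas phase and the energies are given in electronic energy, unless something else is named; a barrier is counted from the separated molecules. At the geometry level there is a decomposition worth keeping: the 20.4 kcal/mol of electronic energy to distort partner A, the 13.3 kcal/mol of electronic energy to distort partner B and the electronic interaction energy of -25.6 kcal/mol between them add up to the barrier of 8.1 kcal/mol in electronic energy above the separated molecules at B3LYP-D3(BJ)/def2-SVP in the gas phase. The step as a whole shows a -46.8 kcal/mol reaction energy in electronic energy between the separate, relaxed molecules of the two sides at ωB97M-V/def2-TZVP//B3LYP-D3(BJ)/def2-SVP in the gas phase. To reach the saddle point the two partners face a barrier in electronic energy above the separated molecules at ωB97M-V/def2-TZVP//B3LYP-D3(BJ)/def2-SVP in the gas phase that comes to 16.1 kcal/mol. As for the height of that climb, the blind forecast of 16.0 kcal/mol for the barrier in electronic energy above the separated molecules at ωB97M-V/def2-TZVP//B3LYP-D3(BJ)/def2-SVP in the gas phase lies 0.1 kcal/mol under the calculated value and counts as a hit.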